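In `O=C1C[C@H:4]([CH3:5])[NH:9]1>>O=C1C[C-:4]=[NH+:9]1.[CH4:5]`, the bonds to deal with are C5-H4, which has to be made, and C4-H4 and C5-C4, which have to be broken. The class of this step gathers steps that start from one molecule, drawn from two public data sets and recomputed alike, in each of which, as here, a carbon-hydrogen bond forms, a carbon-carbon bond breaks, a carbon-hydrogen bond breaks and a carbon-nitrogen single bond becomes a double bond. The sorting looks at the changing bonds and at which of them share an atom, at nothing beyond in the molecule; the members hold up to 10 non-hydrogen atoms.

The starting molecule, `[CH3:5][C@H:4]1CC(=O)[NH:9]1`, is a four-membered lactam. Its ring runs from the carbonyl carbon through a methylene carbon to C4, then on to N9, which is bonded back to the carbonyl carbon. C4 is a stereocentre: besides the ring methylene carbon and N9, it carries H4 and the methyl carbon C5. N9 carries one hydrogen of its own. In this step H4 leaves C4 and lands on C5, and C5 parts from the ring, so the methyl group goes off with H4 as methane, `[CH4:5]`. At the saddle point, C4, C5 and H4 form a three-membered ring of reacting atoms, and N9 stands outside it. C4-N9 rises to a double bond. That double bond is what is new in `O=C1C[C-:4]=[NH+:9]1`: C4 now bears neither hydrogen nor methyl and carries a formal negative charge, and N9, with its hydrogen still in place, carries a formal positive charge.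

Counted from the minimum at the reactant end of the path: electronic energies, gas phase, geometries from B3LYP-D3(BJ)/def2-SVP throughout. -0.4 kcal/mol: by so much this step's barrier moves from M06-2X/def2-TZVP, 91.5 kcal/mol, to ωB97M-V/def2-TZVP, 91.1 kcal/mol. Eight of ten of the 94 steps of its class computed alike show a move between -1.1 kcal/mol and +1.1 kcal/mol, with a median of -0.3 kcal/mol: this step lies inside that span. The class's median move is small, -0.3 kcal/mol, so it is the allowance that counts; for a next step of this class computed alike, add the class's median to its barrier at M06-2X/def2-TZVP and allow 1.4 kcal/mol either way for the barrier at ωB97M-V/def2-TZVP: of the steps counted, eight of ten or more bear that out. Left as it stands, this step's 91.5 kcal/mol at M06-2X/def2-TZVP lies 0.4 kcal/mol from its barrier at ωB97M-V/def2-TZVP; the sum with the median, 91.2 kcal/mol, is 0.1 kcal/mol off, within the allowance. The 94 steps counted include this step.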